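`C[C:2](C)=[N:8][N:6](C)[C:3](=O)O`

Student: If a paper quotes a barrier for this carboxyl shift, how much does that number depend on the level at which it was evaluated?

Tutor: Begin with the ring of three atoms in which the bonds change: N6, C3 and N8, the reacting atoms at the saddle point. In the reactant `C[C:2](C)=[N:8][N:6](C)[C:3](=O)O` the carboxyl carbon C3 sits on N6, the nitrogen that also carries a methyl group, and N6 is bonded to the imine nitrogen N8. In the product `C[C:2](C)=[N+:8]([C:3](=O)O)[N-:6]C` the same carbon sits on N8. So N6-C3 breaks and C3-N8 forms, the carboxyl group moving from one nitrogen to its neighbour. As drawn, N8 ends with a formal positive charge and N6 with a formal negative one, while the reactant carries no formal charges.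

The saddle point and the minima on both sides of it were optimised at B3LYP-D3(BJ)/def2-SVP; each other level is a single point on those structures. Two questions are open. How high is the climb to the three-membered ring, and how does the number move when the level is changed?

A word on convention comes before any energy: unless something else is named, an energy here is an electronic energy at B3LYP-D3(BJ)/def2-SVP in the gas phase, and a barrier is counted from the minimum at the reactant end of the path. For the climb the calculation gives a 54.8 kcal/mol barrier in electronic energy above the minimum at the reactant end of the path at B3LYP-D3(BJ)/def2-SVP in the gas phase. With the dispersion term left out, the calculation gives a 54.6 kcal/mol barrier in electronic energy above the minimum at the reactant end of the path at B3LYP/def2-SVP//B3LYP-D3(BJ)/def2-SVP in the gas phase. Next in line, the calculation gives a 55.3 kcal/mol barrier in electronic energy above the minimum at the reactant end of the path at M06-2X/def2-TZVP//B3LYP-D3(BJ)/def2-SVP in the gas phase. The remaining level yields a 56.4 kcal/mol barrier in electronic energy above the minimum at the reactant end of the path at ωB97M-V/def2-TZVP//B3LYP-D3(BJ)/def2-SVP in the gas phase.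

Now the energy between the two minima, in the same order of levels. The geometry's own level gives a 40.4 kcal/mol reaction energy in electronic energy between the minima at the two ends of the path at B3LYP-D3(BJ)/def2-SVP in the gas phase. Then comes a 41.1 kcal/mol reaction energy in electronic energy between the minima at the two ends of the path at B3LYP/def2-SVP//B3LYP-D3(BJ)/def2-SVP in the gas phase. After that the calculation gives a 44.2 kcal/mol reaction energy in electronic energy between the minima at the two ends of the path at M06-2X/def2-TZVP//B3LYP-D3(BJ)/def2-SVP in the gas phase. The list closes with a 44.7 kcal/mol reaction energy in electronic energy between the minima at the two ends of the path at ωB97M-V/def2-TZVP//B3LYP-D3(BJ)/def2-SVP in the gas phase.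

That leaves your actual question, the shifts of the barrier against the geometry's own level. Going from B3LYP-D3(BJ)/def2-SVP to B3LYP/def2-SVP//B3LYP-D3(BJ)/def2-SVP, in electronic energy in the gas phase, moves the barrier, counted from the minimum at the reactant end of the path, by 0.2 kcal/mol, which counts as about the same. Going from B3LYP-D3(BJ)/def2-SVP to M06-2X/def2-TZVP//B3LYP-D3(BJ)/def2-SVP, in electronic energy in the gas phase, moves the barrier, counted from the minimum at the reactant end of the path, by 0.5 kcal/mol, which counts as about the same. Going from B3LYP-D3(BJ)/def2-SVP to ωB97M-V/def2-TZVP//B3LYP-D3(BJ)/def2-SVP, in electronic energy in the gas phase, raises the barrier, counted from the minimum at the reactant end of the path, by 1.6 kcal/mol.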